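In `COC(OC)[C:1]1=[CH:7][CH2:11][CH:5]=[CH:4][CH2:9]1>>COC(OC)[c:1]1[cH:7][cH:11][cH:5][cH:4][cH:9]1.[H][H]`, a dimethoxymethyl group, one carbon bearing two methoxy groups and one hydrogen, sits on C1, next to the reacting atom C9. The step drawn here, read from left to right, is a loss of dihydrogen from a cyclohexa-1,4-diene to an arene. The molecule on the left is built on a six-membered carbon ring. Its double bonds are drawn at C1-C7 and C4-C5, and its two methylene carbons are C9 and C11. C9 is bonded to C1 and C4, and H9 is one of its two hydrogens. C11 is bonded to C7 and C5, each of which carries one hydrogen, and H11 is one of the two hydrogens on C11. Two ring carbons separate C9 from C11 on each side of the ring. On the right stand two molecules: dimethoxymethylbenzene, with the substituent on C1 of a benzene ring, and dihydrogen. The new bond is H11-H9, joining hydrogens that come from two different carbons. Gone are H11-C11 and C9-H9, and C9 and C11 each carry one hydrogen in the benzene ring. C1-C9, C9-C4, C11-C7 and C11-C5, drawn single on the left, are bonds of that benzene ring on the right. The comparison is of electronic energies in the gas phase; reaction energies are differences between the separate, relaxed molecules of the two sides; one set of geometries, optimised at B3LYP-D3(BJ)/def2-SVP, serves both levels. From B3LYP-D3(BJ)/def2-SVP to ωB97M-V/def2-TZVP this step's reaction energy goes from -1.0 kcal/mol to 1.7 kcal/mol: the reaction energy shifts by +2.7 kcal/mol; so the reaction energy changes sign with the level. Among the 117 steps counted for this class, the median shift is +2.7 kcal/mol and eight of ten fall between +2.3 kcal/mol and +3.5 kcal/mol; this step, one of those counted, lies inside that span. On a further step of the class, add 2.7 kcal/mol to its reaction energy at B3LYP-D3(BJ)/def2-SVP to estimate the one at ωB97M-V/def2-TZVP, give or take 0.8 kcal/mol, that span's farthest reach from its median; that margin is on the change of level alone. On this step -1.0 kcal/mol plus 2.7 kcal/mol gives 1.7 kcal/mol, which is the value computed at ωB97M-V/def2-TZVP to the tenth.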